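`C1CC1[N+:5](=[CH2:9])[O-:1].CC[C:8]#[CH:2]`

One group changes between our two structures: the substituent on N5 is cyclopropyl in `C=[N+]([O-])C1CC1` and phenyl in `C=[N+]([O-])c1ccccc1`. The other reactant, `C#CCC`, is common to both. Let us write the cyclopropyl reaction out on the board: `C1CC1[N+:5](=[CH2:9])[O-:1].CC[C:8]#[CH:2]>>CC[C:8]1=[CH:2][CH2:9][N:5](C2CC2)[O:1]1`. We read the two new bonds straight off it. C9-C2 and O1-C8 form, and they close a five-membered ring of C2, C8, O1, N5 and C9. C9-N5 drops to a single bond, and C2-C8 drops from a triple to a double bond.

Now, where does our group sit relative to all this? N5 takes up no new partner of its own. It stands right between C9 and O1, the two atoms of this reactant that each receive a new bond, so the change is next to the reacting atoms and on neither of them. That leaves us with some open questions. How high is the barrier with each group? What does each saddle point look like? Where does each step end?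

We begin with the barrier, and we fix our footing for the energies. What follows is electronic energy at ωB97M-V/def2-TZVP on geometries from B3LYP-D3(BJ)/def2-SVP in the gas phase, with each barrier counted from the separated molecules, wherever nothing else is named. In the calculation, going from the phenyl member to the cyclopropyl member raises the barrier in electronic energy above the separated molecules at ωB97M-V/def2-TZVP//B3LYP-D3(BJ)/def2-SVP in the gas phase by 3.6 kcal/mol, from 9.8 kcal/mol to 13.4 kcal/mol.

Let us turn to the saddle points and go through the new bonds one at a time. The group stands on N5, and N5 is bonded to C9. The bond to ask about now is C9-C2. How long is it in each member? C9-C2 at the transition state of the phenyl member, 2.20 Å, is longer than that bond at the transition state of the cyclopropyl member, 2.14 Å. O1 is the other atom on N5 that receives a new bond. We ask the same of O1-C8. O1-C8 at the transition state of the cyclopropyl member, 2.19 Å, is shorter than that bond at the transition state of the phenyl member, 2.24 Å.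

Where on the path do these saddle points lie? Here the transition state is early in both members. How far have the bonds changed, and how evenly? The bond orders are of Wiberg's kind, in the IAO basis, at B3LYP-D3(BJ)/def2-SVP. On that count, the two members are about the same in the mean share of their change in bond order that the two forming bonds have made and the synchronicity, all at the transition state.

Each member ends in its ring, `CCC1=CCN(C2CC2)O1` and `CCC1=CCN(c2ccccc2)O1`. What lies between the two ends of each step? The reaction energy in electronic energy between the separate, relaxed molecules of the two sides at ωB97M-V/def2-TZVP//B3LYP-D3(BJ)/def2-SVP in the gas phase for the cyclopropyl member, -52.5 kcal/mol, is higher than that for the phenyl member, -54.9 kcal/mol.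

Let us take the barrier once again: the barrier in electronic energy above the separated molecules at B3LYP-D3(BJ)/def2-SVP in the gas phase for the phenyl member, 4.8 kcal/mol, is lower than that for the cyclopropyl member, 8.7 kcal/mol.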